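The bonds that have to be made and broken are read off the drawn reaction, `CCC(=O)[C@H:8]1[C:2](=O)[O:1][C:6]1=C(C)C>>CCC(=O)[CH:8]=[C:6]=C(C)C.O=[C:2]=[O:1]`. As drawn, from left to right, this step is a loss of carbon dioxide from a 4-alkylidene beta-lactone to an allene. Two bonds break, C8-C2 and O1-C6, and both belong to the four-membered ring of the reactant `CCC(=O)[C@H:8]1[C:2](=O)[O:1][C:6]1=C(C)C`, which runs from C8 through C2, O1 and C6 back to C8. No bond forms between atoms that are unbonded in the reactant. C2 is the lactone carbonyl carbon: it carries a doubly bonded oxygen outside the ring and is singly bonded to O1 and to C8. C6 is bonded to O1 and to C8 and carries an exocyclic double bond to a carbon with two methyl groups. C8 is a stereocentre and bears one hydrogen and a propanoyl group. On the product side, C2-O1 rises to a double bond, and C2 now bears two double bonds to oxygen in carbon dioxide, `O=C=O`. C8-C6 rises to a double bond in the allene `CCC(=O)[CH:8]=[C:6]=C(C)C`, where C6 bears two double bonds, one to C8 and one to the carbon with the two methyl groups, and C8 bears the hydrogen and the propanoyl group. In this class one molecule passes through the saddle point; level, geometries and harmonic frequencies: B3LYP-D3(BJ)/def2-SVP; an ideal gas, 298.15 K, 1 atm; barriers count from the reactant at its lowest located minimum. The Gibbs free energy of activation is the electronic barrier plus the changes in zero-point energy and thermal enthalpy, plus the entropy term, which is minus the temperature times the change in entropy. A correction of -3.0 kcal/mol leads from this step's barrier of 40.3 kcal/mol in electronic energy to 37.3 kcal/mol in free energy. One molecule keeps its translation and nearly all its rotation: the entropy term alone comes to -0.9 kcal/mol. Counted over 60 of the class's steps, the correction has a median of -3.9 kcal/mol; the middle four fifths reach from -4.5 kcal/mol to -3.1 kcal/mol; the step told here lies over that range. With 3.9 kcal/mol taken off, the electronic barrier met the barrier in free energy within 0.8 kcal/mol in at least four of five counted steps; the same serves for a further step of the class. What the median correction gives here, 36.4 kcal/mol, misses the computed 37.3 kcal/mol by 0.9 kcal/mol: outside the margin.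

How often such an estimate holds was counted on some computed cases of the class; for further cases it may hold less often.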